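Let us stand at the board and read what is drawn. The ylide `[CH2-:9]/[N+:2](C)=[CH:3]/CC` carries an ethyl group on C3, a methyl group on N2 and two hydrogens on C9. Its partner in the ethyl member, `C[C:6]#[C:4]CC`, has a methyl group on C6 and an ethyl group on C4. With labels on the reacting atoms, we write the whole step as `CC/[CH:3]=[N+:2](\C)[CH2-:9].CC[C:4]#[C:6]C>>CC[C@@H:3]1[N:2](C)[CH2:9][C:4](CC)=[C:6]1C`. Two bonds form, C3-C6 and C9-C4, while C3-N2 drops to a single bond and C6-C4 drops to a double bond. At the transition state the reacting atoms form a ring of five atoms.

The ylide stays the same in all four members, and so does the methyl group on C6. What we vary is the group on C4, the alkyne carbon that bonds to C9. In `C[C:6]#[C:4]OC` the methoxy group puts oxygen directly on C4, and in `C[C:6]#[C:4]SC` the methylthio group puts sulfur there. In `C[C:6]#[C:4]CO` the hydroxymethyl group puts carbon on C4, as the ethyl group does, and carries its oxygen on the next carbon. That gives us two pairs as drawn: carbon on C4 in the ethyl and hydroxymethyl members, and a heteroatom on C4 in the methoxy and methylthio members.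

A forecaster looked at these drawings with no numbers in hand. The forecaster reasoned that the barrier would depend mainly on how well the alkyne would accept electron density at C4. The forecaster judged that the ethyl group would do nothing to lower the accepting orbital of the alkyne. The forecaster thought that the methoxy group would push lone-pair density into the triple bond and that this alkyne would be a poor partner for the ylide. The forecaster reasoned that sulfur would be a weaker lone-pair donor and that its low-lying antibonding orbitals would take up some density. The forecaster argued that the hydroxymethyl group would withdraw slightly through its oxygen and that its hydroxyl could reach back to C9. The forecaster judged that the barriers would rise from the hydroxymethyl member through the methylthio and ethyl members to the methoxy member.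

Before we put energies on the board, we fix the convention. What follows is electronic energy at ωB97M-V/def2-TZVP on geometries from B3LYP-D3(BJ)/def2-SVP in the gas phase, with each barrier counted from the separated molecules, wherever nothing else is named.

Now the barriers. The blind forecast that the barriers would rise in the order the hydroxymethyl member, the methylthio member, the ethyl member and the methoxy member does not hold: in rising order of the barrier in electronic energy above the separated molecules at ωB97M-V/def2-TZVP//B3LYP-D3(BJ)/def2-SVP in the gas phase: the methylthio member, -3.6 kcal/mol; the hydroxymethyl member, -2.2 kcal/mol; the methoxy member, -0.9 kcal/mol; the ethyl member, 0.8 kcal/mol. Between them lies a range of 4.4 kcal/mol between the lowest and the highest value of the barrier in electronic energy above the separated molecules at ωB97M-V/def2-TZVP//B3LYP-D3(BJ)/def2-SVP in the gas phase in the series.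

Next we write up the reaction energies. In rising order of the reaction energy in electronic energy between the separate, relaxed molecules of the two sides at ωB97M-V/def2-TZVP//B3LYP-D3(BJ)/def2-SVP in the gas phase: the methoxy member, -98.8 kcal/mol; the methylthio member, -93.0 kcal/mol, and the hydroxymethyl member, -92.5 kcal/mol, about the same; the ethyl member, -90.7 kcal/mol. Does the reaction energy go along with the barrier here?

Among the four members, in three of the five pairs that differ in both, the lower barrier in electronic energy above the separated molecules at ωB97M-V/def2-TZVP//B3LYP-D3(BJ)/def2-SVP in the gas phase goes with the lower reaction energy between the separate, relaxed molecules of the two sides, in the other two with the higher: the two do not go one way together; in one further pair the barrier differs though the reaction energy does not.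

We turn to the transition states, where charges are IAO charges and bond orders are Wiberg bond orders in the IAO basis, at B3LYP-D3(BJ)/def2-SVP. The transition state is early in all four members. Taking the ethyl member as our example, C3-C6 has covered 17% of the way to its product bond order at the transition state of the ethyl member, and C9-C4 has covered 19% of the way to its product bond order. C9-C4 and C3-C6 are about equally far along at the transition state of the ethyl member. How long is C9-C4 at the saddle point across the four members? In rising order of the length of C9-C4 at the transition state: the ethyl member, 2.51 Å, and the methoxy member, 2.51 Å, and the hydroxymethyl member, 2.54 Å, about the same; the methylthio member, 2.60 Å.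

Now we look at the alkyne carbons, beginning with C6. In rising order of the charge on C6 at the transition state: the methoxy member, -0.18 e; the ethyl member, -0.10 e, and the methylthio member, -0.10 e, and the hydroxymethyl member, -0.09 e, about the same. At C4 the calculation has a charge of -0.09 e on C4 at the transition state of the ethyl member and a charge of 0.09 e on C4 at the transition state of the methoxy member. Beside these we write a charge of -0.26 e on C4 at the transition state of the methylthio member and a charge of -0.11 e on C4 at the transition state of the hydroxymethyl member. Does the charge on C4 go along with the barrier?

Among the four members, in four of the five pairs that differ in both, the lower barrier in electronic energy above the separated molecules at ωB97M-V/def2-TZVP//B3LYP-D3(BJ)/def2-SVP in the gas phase goes with the more negative charge on C4 at the transition state, in the other one with the more positive; in one further pair the barrier differs though that charge does not.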